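`CC(=O)c1ccc([C:6]2=[C:5](Cl)[C:2](=[O:4])[C:3](=[O:10])[O:9]2)cc1>>CC(=O)c1ccc([C:6]([C:5](Cl)=[C:2]=[O:4])=[O:9])cc1.[C-:3]#[O+:10]`

`Cl[C:5]1=[C:6](C2CC2)[O:9][C:3](=[O:10])[C:2]1=[O:4]>>[O+:10]#[C-:3].Cl[C:5]([C:6](C1CC1)=[O:9])=[C:2]=[O:4]`

Taken from left to right as drawn, the one reaction is a loss of carbon monoxide from a furan-2,3-dione to an alpha-oxoketene and so is the other.

The same core, with the same labels on it, stands in the 4-acetylphenyl member and in the cyclopropyl member. On the left-hand side of each is one molecule, built on a five-membered ring of four carbons and one oxygen. The ring runs C6, C5, C2, C3, O9 and back to C6, with chlorine on C5, a double bond between C5 and C6, and carbonyl oxygens O4 on C2 and O10 on C3. On the right-hand side of each stand two molecules: carbon monoxide, made of C3 and O10, and an open-chain alpha-oxoketene. In that chain C6 is a ketone carbon bearing O9, and C5, which holds the chlorine, belongs to the ketene end made up of C5, C2 and O4.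

Two bonds are gone: O9-C3 and C3-C2 break, and the ring goes with them. No new link joins atoms that were apart on the left-hand side; what the right-hand side has are new multiple bonds. O9-C6 rises to a double bond, and C2-C5 rises to a double bond. C5-C6 drops to a single bond. C3-O10 is drawn double on the left and triple on the right.

The one group that changes is the substituent on C6, an atom whose bonds change. On the left it sits on the ring carbon bound to O9 and C5, on the right on the ketone carbon. In the 4-acetylphenyl member it is a phenyl ring joined to C6, with an acetyl group para to that link. In the cyclopropyl member it is a cyclopropyl ring joined to C6 through one of its carbons.

Structures are not part of the comparison: reactants and products are the gas-phase ones in both media; for both members the reaction energy is taken between the separate, relaxed molecules of the two sides, right-hand side less left-hand side; neither the kind of energy nor the level changes: each number is an electronic reaction energy at B3LYP-D3(BJ)/def2-SVP; two reaction energies within 1.0 kcal/mol of each other are too close to call; otherwise the more negative one is named as the lower.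

The 4-acetylphenyl member has a reaction energy of 28.8 kcal/mol in the gas phase, the cyclopropyl member one of 25.6 kcal/mol: a difference of 3.2 kcal/mol, and the cyclopropyl member lies lower.

In a conductor-like polarizable continuum model of acetonitrile the reaction energy of the 4-acetylphenyl member is 30.7 kcal/mol and that of the cyclopropyl member 28.4 kcal/mol; the difference comes to 2.3 kcal/mol, and the lower value belongs to the cyclopropyl member.

The difference, the cyclopropyl member's reaction energy less the 4-acetylphenyl member's, is what a formal exchange would cost or give: the cyclopropyl member's reaction forwards together with the 4-acetylphenyl member's backwards.

Putting the conductor-like model of acetonitrile in place of the gas phase shifts the 4-acetylphenyl member's reaction energy by +1.9 kcal/mol and the cyclopropyl member's by +2.8 kcal/mol; that takes the difference from -3.2 kcal/mol to -2.3 kcal/mol: a change of 0.9 kcal/mol.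

From 235 reactions of this class 341 pairs were formed and counted: a pair's difference changes by a median of 0.4 kcal/mol, against 1.7 kcal/mol for a reaction energy alone, both as sizes; in eight pairs out of ten the change is 1.0 kcal/mol or less; of 196 pairs with a lower member in the gas phase, that member is still the lower in the conductor-like model of acetonitrile in 185, the other one in 1, and the call is too close in 10; that count includes this pair.

For a pair of the class that was not counted, no correction is applied: the difference in the gas phase is taken over in the conductor-like model of acetonitrile, and eight times out of ten that misses by 1.0 kcal/mol or less; of the 196 ranked pairs the ranking survives in 185; single reaction energies are shifted at least twice as much, 1.7 kcal/mol against 0.4 kcal/mol in the median; the counts compare one setting with the other and give no verdict on the continuum model.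

In this pair the difference changes by 0.9 kcal/mol, within the rule's 1.0 kcal/mol; and the cyclopropyl member keeps the lower reaction energy from the gas phase to the conductor-like model of acetonitrile.

How often such an estimate holds was counted on some computed cases of the class; for further cases it may hold less often.

With the geometries unchanged, a better level, ωB97M-V/def2-TZVP, gives gas-phase reaction energies of +20.1 kcal/mol for the 4-acetylphenyl member and +18.6 kcal/mol for the cyclopropyl member. In acetonitrile, by the same solvent shifts as above, they become +22.0 kcal/mol for the 4-acetylphenyl member and +21.4 kcal/mol for the cyclopropyl member, so there the two reaction energies are too close to rank.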